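Question: for the reaction below, which bonds change, where on the path does the transition state lie, and how high is its barrier?

At the reactant end of the path stand the two partners of the reaction `COC(=O)[N-:5][N+:6](C)=[CH2:2].CC(C)[C:1]#[CH:8]>>COC(=O)[N:5]1[N:6](C)[CH2:2][C:1](C(C)C)=[CH:8]1`. The first partner is `C=[N+](C)[N-]C(=O)OC`, and the second is `C#CC(C)C`. In `COC(=O)[N-:5][N+:6](C)=[CH2:2]` the methylene carbon C2 is joined by a double bond to N6, which carries a methyl group and a formal positive charge. N6 is bonded to N5, which carries a formal negative charge and the methoxycarbonyl group. In `CC(C)[C:1]#[CH:8]` the triple bond C1-C8 links C1, which bears the isopropyl group, to C8, which bears a hydrogen atom.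

The product `COC(=O)N1C=C(C(C)C)CN1C` holds a five-membered ring with two neighbouring nitrogen atoms. Reading round the ring in `COC(=O)[N:5]1[N:6](C)[CH2:2][C:1](C(C)C)=[CH:8]1`, the sequence is N5, N6, C2, C1, C8 and back to N5. The formal charges of the two nitrogen atoms are gone in this drawing. C1 keeps the isopropyl group, N5 keeps the methoxycarbonyl group and N6 keeps its methyl group.

Comparing the two sides of the drawing, two bonds form, C2-C1 and N5-C8. C2-N6 drops to a single bond. C1-C8 goes from a triple bond to a double bond inside the ring. As drawn, from left to right, this step is a 1,3-dipolar cycloaddition of an azomethine imine to an alkyne.

Two conventions hold from here on. Unless something else is named, barriers are counted from the complex of the two partners and given in electronic energy, in the gas phase, at B3LYP-D3(BJ)/def2-SVP. The bond orders are of Wiberg's kind, in the IAO basis.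

The atom pairs to watch along the path are C2 with C1 and N5 with C8. In the calculation, at 26% of the stretch of the path in which the bonds change, the electronic energy at B3LYP-D3(BJ)/def2-SVP in the gas phase is 8.7 kcal/mol above the complex of the two partners, with C2-C1 at 2.45 Å (bond order 0.17), N5-C8 at 2.34 Å (0.17).

Where does the transition state lie? The transition state comes at 36% of the stretch of the path in which the bonds change.

How high does this saddle point stand? The calculation gives a barrier of 9.5 kcal/mol above the complex of the two partners, in electronic energy at B3LYP-D3(BJ)/def2-SVP in the gas phase. Beside it stands a barrier of 13.2 kcal/mol above the complex of the two partners, in electronic energy at ωB97M-V/def2-TZVP//B3LYP-D3(BJ)/def2-SVP in the gas phase.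

Is this transition state early or late? Early or late is judged here by the bond orders: on average the two forming bonds have come 25% of their way at the transition state (early under 40%, late over 60%), which makes it early; the place on the way, in per cent of the stretch, is a second measure. The path has a single stage.

The bonds to read again are C2-C1 and N5-C8. Then, at 50% of the stretch of the path in which the bonds change, the electronic energy at B3LYP-D3(BJ)/def2-SVP in the gas phase is 7.0 kcal/mol above the complex of the two partners, with C2-C1 at 2.10 Å (bond order 0.48), N5-C8 at 2.11 Å (0.42). The path goes on beyond the point at 50% of that stretch: the energy there is still 67.8 kcal/mol above the minimum at the product end of the path. The step comes with a -60.8 kcal/mol reaction energy between the minima at the two ends of the path, in electronic energy at B3LYP-D3(BJ)/def2-SVP in the gas phase.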